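In `O=[C:5]=[C:8](F)F.CC(C)([Si](C)(C)C)[C:4]#[CH:2]>>CC(C)([Si](C)(C)C)[C:4]1=[CH:2][C:8](F)(F)[C:5]1=O`, which of the two new ring bonds comes first, and what does the joining cost?

The step drawn here, read from left to right, is a [2+2] cycloaddition of a ketene with an alkyne to a cyclobutenone.

Partner A is `O=[C:5]=[C:8](F)F`, which bears C5 and C8, and partner B is `[CH:2]#[C:4]C(C)(C)[Si](C)(C)C`, which bears C2 and C4. In partner A, C8 carries two fluorine atoms and is double-bonded to C5, which is double-bonded to the oxygen. In partner B, C2 is the terminal alkyne carbon with its hydrogen, and C4 carries a quaternary carbon bearing two methyl groups and a trimethylsilyl group.

Which bonds have to change? C8-C2 forms and C5-C4 forms. The fluorine-bearing carbon meets the alkyne carbon with the hydrogen, and the carbon bearing the oxygen meets the substituted alkyne carbon. C8-C5 is drawn double on the left and single on the right, and C4-C2 is drawn triple on the left and double on the right. The product holds a four-membered ring.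

Do the two new bonds grow alike, or does one run ahead? By bond order is meant the Wiberg bond order in the IAO basis, by charge the IAO charge, at B3LYP-D3(BJ)/def2-SVP. The optimised saddle point has C8-C2 at 2.66 Å and C5-C4 at 1.89 Å at the transition state. In terms of bonding, the bond order of C8-C2 at the transition state, 0.10, is smaller than that of C5-C4, 0.37. Along the path C5-C4 changes before C8-C2.

Does the path break into separate stages? Along the path the bonds change in one stage.

Where between the two ends does the saddle point lie? On average the two forming bonds stand at 23% of their change in bond order at the transition state, and the saddle point is early.

Which partner gives electrons on the way there? Partner B has given up 0.27 e of charge at the transition state, and partner A has taken up 0.27 e of charge at the transition state.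

How high is the climb? Here the level is ωB97M-V/def2-TZVP//B3LYP-D3(BJ)/def2-SVP in the gas phase, energies are told in electronic energy and a barrier is measured from the separated molecules, save where something else is named. The calculation gives a 5.2 kcal/mol barrier at ωB97M-V/def2-TZVP//B3LYP-D3(BJ)/def2-SVP in the gas phase, in electronic energy, above the separated molecules.

And where does the step end? Its balance is a reaction energy of -75.1 kcal/mol at ωB97M-V/def2-TZVP//B3LYP-D3(BJ)/def2-SVP in the gas phase, in electronic energy, between the separate, relaxed molecules of the two sides.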